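On the left of `N#CC[N:8]=[N+:4]=[N-:6].[CH:2]#[CH:5]>>N#CC[n:8]1[n:4][n:6][cH:5][cH:2]1`, N8 is the azide nitrogen that carries a methylene group, and that methylene carries a cyano group; C2 and C5 are the two carbons of acetylene, each with one hydrogen and nothing else. As drawn, from left to right, this step is a 1,3-dipolar cycloaddition of an azide to an alkyne. N8 stands at one end of the azide chain, bonded to N4 in the middle, and N6 stands at the other end. As drawn, N4 has a formal plus charge and N6 a formal minus charge. N8-C2 forms and N6-C5 forms, both in the same step. The triple bond C2-C5 drops to a double bond. The product is a five-membered ring of three nitrogens and two carbons, with no formal charge on any atom. In that ring, N8 is bonded to N4 and C2. No structure was relaxed in a solvent model: each such model acts on the gas-phase geometries as they are; every barrier here is an electronic energy at B3LYP-D3(BJ)/def2-SVP; every barrier is taken from the separated molecules. This step has a barrier of 12.8 kcal/mol in the gas phase and one of 13.9 kcal/mol in a conductor-like polarizable continuum model of toluene: a change of +1.1 kcal/mol. Among the steps counted for the class, 486 in all, the shift of the barrier has +1.1 kcal/mol as its median and +0.6 kcal/mol to +1.7 kcal/mol as the span of eight in ten; this step, itself counted, lies within that span. Where a further step of this class comes in, its barrier in the gas phase plus 1.1 kcal/mol stands for the one in the conductor-like model of toluene; the margin that goes with the estimate is 0.6 kcal/mol, the farthest that the span runs from its median; that margin is on the change of medium alone; more than half of the median shift is margin here (0.6 kcal/mol of 1.1 kcal/mol): the direction carries to a further step, the size much less so. Put to this step, the rule gives 12.8 kcal/mol plus 1.1 kcal/mol, or 13.9 kcal/mol: to the tenth the barrier computed in the conductor-like model of toluene; without the 1.1 kcal/mol of the rule the gap is 1.1 kcal/mol.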